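Student: How high is the barrier when this allyl vinyl ether rearranges through a boat, and what does the saddle point look like?

Tutor: Let us begin where somebody begins who has only the drawings. The reactant is `C/[CH:3]=[CH:1]/[CH2:6][O:4]/[CH:8]=[CH:2]/CO` and the product is `C[C@@H:3]([CH:1]=[CH2:6])[C@H:2](CO)[CH:8]=[O:4]`. The forecaster thought at once of a shift in which six atoms move as one ring. As drawn, O4-C6 breaks and C2-C3 forms. C8-O4 rises to a double bond, and the ether oxygen ends as the oxygen of an aldehyde. C6-C1 rises to a double bond as well. C2-C8 drops to a single bond, and C1-C3 drops to a single bond. The reacting atoms form a ring of six atoms at the saddle point, and on this path that ring is a boat.

Now the substituents. C3 bears a methyl group and C2 bears a hydroxymethyl group. The forecaster reasoned that the methyl group would steady positive character on the allyl part. It reasoned that the carbon-oxygen bond should therefore stretch further than the carbon-carbon bond closes. The forecaster expected the forming bond to be long at the saddle point, and it expected the boat and the methyl group to lengthen it further. For the barrier, the forecaster argued that a boat should cost extra against a chair through the eclipsing of its two ends. It thought that the hydroxyl group could settle the starting minimum, which would add to the climb counted from it. With breaking advanced and making still behind, the forecaster judged that the saddle point would be central.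

Then the calculation, beginning with geometry. In the optimised reactant there is an O4-C6 distance of 1.42 Å at the reactant end of the path, and the saddle point has an O4-C6 distance of 2.07 Å at the transition state. On this breaking bond, the forecast of 1.93 Å for O4-C6 is 0.14 Å shorter than the calculated value and counts as a hit. Across the ring, the two carbon ends stand at a C2-C3 distance of 2.48 Å, on the way to a C2-C3 distance of 1.55 Å at the product end of the path. The blind forecast of 2.35 Å for C2-C3 at the transition state is 0.13 Å shorter than the calculated value and counts as a hit.

How high is the climb to this geometry? A word on conventions is needed here: energies are given in electronic energy at B3LYP-D3(BJ)/def2-TZVP//B3LYP-D3(BJ)/def2-SVP in the gas phase, unless something else is named, and a barrier is counted from the minimum at the reactant end of the path. The computed path passes over a barrier in electronic energy above the minimum at the reactant end of the path at B3LYP-D3(BJ)/def2-TZVP//B3LYP-D3(BJ)/def2-SVP in the gas phase that comes to 29.0 kcal/mol. Set against that number, the blind forecast of 31.5 kcal/mol for the barrier in electronic energy above the minimum at the reactant end of the path at B3LYP-D3(BJ)/def2-TZVP//B3LYP-D3(BJ)/def2-SVP in the gas phase lies 2.5 kcal/mol over the calculated value.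

What remains is where on the path the saddle point lies. For this, charges are IAO charges and bond orders are Wiberg bond orders in the IAO basis, at B3LYP-D3(BJ)/def2-SVP. By that count, O4-C6 has made 66% of its change in bond order at the transition state, while C2-C3 has made 28% of its change in bond order. Over both bonds, the two forming and breaking bonds have made 47% of their change in bond order on average. As to the position, the blind forecast that the transition state would be central holds: the transition state is central. This step's barrier is better taken from ωB97M-V/def2-TZVP, which on the same geometries gives 36.9 kcal/mol.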